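In this case the forecaster was shown the structures of a single step, the bonds that change in it, the level and the medium, and it was shown no number from the calculation. The structures it could read are these: `C[C:8]#[N+:1][CH2-:7].C[C:2]#[C:9]c1cc(F)cc(F)c1>>C[C:8]1=[N:1][CH2:7][C:2](C)=[C:9]1c1cc(F)cc(F)c1`. The step drawn here, read from left to right, is a 1,3-dipolar cycloaddition of a nitrile ylide to an alkyne. Partner A is `[CH2-:7][N+:1]#[C:8]C`, which bears N1, C7 and C8, and partner B is `C[C:2]#[C:9]c1cc(F)cc(F)c1`, which bears C2 and C9.

The drawing settles a fair amount. In partner A, N1 stands between C7 and C8; N1 bears the formal positive charge and C7, a methylene end, the formal negative one. C8 carries a methyl group. In partner B, a triple bond joins C2, which carries a methyl group, to C9, which carries a phenyl ring with two fluorine atoms. The new bonds are C7-C2 and C8-C9. The product is drawn with a five-membered ring, with one double bond between C2 and C9 and another between C8 and N1.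

The forecaster reasoned that the filled orbital of partner A would be concentrated on C7 (probably a mistake, since in a simple nitrile ylide it is usually taken to be largest on the nitrile carbon, here C8) and would donate into the empty orbital of partner B. It reasoned that this empty orbital would have its larger lobe on C2, the carbon remote from the aryl ring. The forecaster thought that the two fluorine atoms would strengthen this polarization. The forecaster concluded that C7-C2 should be the shorter forming bond at the transition state and that C8-C9 should lag behind it. The forecaster reasoned that a reactive partner A and an activated partner B should keep the barrier down. With both forming bonds still long, the transition state was expected to fall on the early side.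

The calculation locates a saddle point with a single imaginary frequency of 314i cm-1, and the path has a single stage. Now the forming bonds. The optimised structure has C7-C2 measuring 2.46 Å at the transition state. The forecast of 2.20 Å for C7-C2 was 0.26 Å too short. At the other terminus of partner A, the structure has C8-C9 measuring 2.49 Å. The forecast of 2.60 Å for C8-C9 was 0.11 Å too long, which counts as a hit. For comparison, the path closes with C7-C2 measuring 1.51 Å at the product end of the path and C8-C9 measuring 1.49 Å.

The next question is how far the bonds have come. The charges are IAO charges and the bond orders are of Wiberg's kind, in the IAO basis, at B3LYP-D3(BJ)/def2-SVP. The saddle point carries a bond order of 0.22 for C7-C2 at the transition state and a bond order of 0.15 for C8-C9. C7-C2 has covered 21% of the way to its product bond order, and C8-C9 has covered 15% of the way to its product bond order. Across the two partners, partner A has given up 0.17 e of charge at the transition state, and partner B has taken up 0.17 e of charge at the transition state. On average the two forming bonds stand at 18% of their change in bond order at the transition state. The blind forecast that the transition state would be early holds: this is an early transition state.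

That leaves the energies. What follows is free energy (harmonic, 1 M) at ωB97M-V/def2-TZVP on geometries from B3LYP-D3(BJ)/def2-SVP in the gas phase wherever nothing else is named, with each barrier counted from the complex of the two partners. The step as drawn comes with a reaction energy of -81.9 kcal/mol in free energy (harmonic, 1 M) between the minima at the two ends of the path at ωB97M-V/def2-TZVP//B3LYP-D3(BJ)/def2-SVP in the gas phase. For the climb itself, the calculation gives a barrier of 14.4 kcal/mol in free energy (harmonic, 1 M) above the complex of the two partners at ωB97M-V/def2-TZVP//B3LYP-D3(BJ)/def2-SVP in the gas phase. The blind forecast of 11.0 kcal/mol for the barrier in free energy (harmonic, 1 M) above the complex of the two partners at ωB97M-V/def2-TZVP//B3LYP-D3(BJ)/def2-SVP in the gas phase was 3.4 kcal/mol too low.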